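I start with what is drawn. `C[C:4]#[N+:5][O-:2]` has a methyl group on C4, and C4 is triple-bonded to N5. N5 carries the positive formal charge. O2, at the far end, carries the negative one. So this unit of three atoms has two free ends, C4 and O2, and the methyl group sits on C4.

Then `COC[CH:9]=[CH2:7]`. Its double bond runs between C9 and C7. C9 carries a methoxymethyl group and one hydrogen. C7 is a bare terminal carbon with two hydrogens. The ether oxygen stands one carbon away from C9, so it is no reacting atom.

Each end of the three-atom unit must bond to one end of the alkene. I see two ways to pair them. Each path takes its name from what bonds to the substituted carbon C9. In the substituted carbon at carbon path, C4-C9 forms and O2-C7 forms. That path leads to `COC[C@H:9]1[CH2:7][O:2][N:5]=[C:4]1C`. In the substituted carbon at oxygen path, C4-C7 forms and O2-C9 forms. That path leads to `COC[C@@H:9]1[CH2:7][C:4](C)=[N:5][O:2]1`. In both products, the bond between C9 and C7 drops to a single bond, the bond between C4 and N5 drops to a double bond, and C4, N5, O2, C9 and C7 make up a five-membered ring. One ring has C9 between C4 and C7. The other has C9 between O2 and C7. That is the whole fork.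

The forecaster reasoned that the forming carbon-carbon bond would be the more advanced of the two new bonds. It reasoned that a methoxymethyl group on the carbon attacked by C4 would raise the barrier. The forecaster argued that the alkene would be the electron-rich partner and C4 the electrophilic end. The forecaster reasoned that the larger orbital coefficient would sit at C7, and that C4 should bond there. The forecaster expected that the substituted carbon at oxygen path would have the lower barrier.

Barriers are counted from the separated molecules; unless something else is named they are given in electronic energy, in the gas phase, at ωB97M-V/def2-TZVP//B3LYP-D3(BJ)/def2-SVP. On the question of the two barriers, the blind forecast that the substituted carbon at oxygen path would have the lower barrier does not hold: the barrier in electronic energy above the separated molecules at ωB97M-V/def2-TZVP//B3LYP-D3(BJ)/def2-SVP in the gas phase on the substituted carbon at oxygen path, 14.2 kcal/mol, and that on the substituted carbon at carbon path, 13.6 kcal/mol, are about the same.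

Next I go to the saddle points. On each path the reacting atoms form a ring of five atoms there. Charges are IAO charges and bond orders are Wiberg bond orders in the IAO basis, at B3LYP-D3(BJ)/def2-SVP. I take the substituted carbon at carbon path and look at its two new bonds. Its saddle point shows 2.21 Å for C4-C9 and 2.26 Å for O2-C7 at the transition state of the substituted carbon at carbon path. I ask the same of the substituted carbon at oxygen path, which has 2.16 Å for C4-C7 and 2.39 Å for O2-C9 at the transition state of the substituted carbon at oxygen path. How far along are these structures? The transition state is early in both paths.

Now I put the two heights side by side. The barrier in electronic energy above the separated molecules at ωB97M-V/def2-TZVP//B3LYP-D3(BJ)/def2-SVP in the gas phase of the substituted carbon at carbon path and that of the substituted carbon at oxygen path lie 0.6 kcal/mol apart, which counts as about the same. The substituted carbon at carbon path and the substituted carbon at oxygen path lie too close to name a winner.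

I turn to the atoms at the two saddle points. I begin at the carbon end of the three-atom unit: the charge on C4 at the transition state of the substituted carbon at oxygen path, 0.05 e, and that at the transition state of the substituted carbon at carbon path, 0.04 e, are about the same. At its oxygen end, the charge on O2 at the transition state of the substituted carbon at oxygen path, -0.35 e, is more negative than that at the transition state of the substituted carbon at carbon path, -0.32 e. On the alkene carbons, the substituted carbon at carbon path shows -0.16 e on C9 at the transition state of the substituted carbon at carbon path and -0.25 e on C7. The substituted carbon at oxygen path shows -0.12 e on C9 at the transition state of the substituted carbon at oxygen path and -0.31 e on C7.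

Then I go on to the products, each with its ring closed: the reaction energy in electronic energy between the separate, relaxed molecules of the two sides at ωB97M-V/def2-TZVP//B3LYP-D3(BJ)/def2-SVP in the gas phase on the substituted carbon at carbon path, -48.9 kcal/mol, is higher than that on the substituted carbon at oxygen path, -51.2 kcal/mol.

I close with the two saddle points again: the barrier in electronic energy above the separated molecules at B3LYP-D3(BJ)/def2-SVP in the gas phase on the substituted carbon at oxygen path, 9.4 kcal/mol, and that on the substituted carbon at carbon path, 9.1 kcal/mol, are about the same.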